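`C[C:6]#[C:1]C.Fc1c(F)c(F)c([S:3][OH:5])c(F)c1F>>C/[CH:6]=[C:1](\C)[S@:3](c1c(F)c(F)c(F)c(F)c1F)=[O:5]`

`C[C:6]#[C:1]C.FC(F)[S:3][OH:5]>>C/[CH:6]=[C:1](\C)[S@:3](C(F)F)=[O:5]`

The pair shown is made of two reactions of a single class: each time, from left to right as drawn, a syn addition of a sulfenic acid to an alkyne over five centres, giving the vinyl sulfoxide.

Start with what the two have in common. In the pentafluorophenyl member and the difluoromethyl member alike, the left-hand side holds two separate molecules: the alkyne, with a methyl group on each of its carbons C1 and C6, and a sulfenic acid, in which the sulfur S3 bears the oxygen O5 and O5 bears the hydrogen H5. The right-hand side holds one molecule, with C1 and C6 as the two carbons of an alkene and S3 as a sulfoxide sulfur on C1. Reading across, a chemist finds two new bonds on the right-hand side: C6-H5 and C1-S3. O5-H5 is lost. C6-C1, a triple bond on the left-hand side, drops to a double bond on the right-hand side. The bond between S3 and O5 is drawn single on the left-hand side and double on the right-hand side.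

The one group changed is the group on S3: a pentafluorophenyl ring, six carbons with a fluorine on five of them, in the pentafluorophenyl member, and a difluoromethyl group, one carbon with two fluorines and a hydrogen, in the difluoromethyl member. On both sides of each reaction that group is bonded directly to S3, an atom whose bonds change. On the left-hand side it stands next to O5 across S3; on the right-hand side it stands next to both O5 and C1 across S3.

The four reaction energies are computed at B3LYP-D3(BJ)/def2-SVP for the gas phase; which member has the lower, that is the more negative, reaction energy is said only for differences above 1.0 kcal/mol; the four numbers rest on the structures optimised at B3LYP-D3(BJ)/def2-SVP, on which the harmonic frequencies are computed at the same level; a reaction energy is, for both members, the difference between the separate, relaxed molecules of the two sides, left-hand side subtracted from right-hand side; zero-point correction means adding, for each molecule, the energy that its harmonic vibrations keep at absolute zero.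

In electronic energy, -19.3 kcal/mol is computed as the reaction energy of the pentafluorophenyl member, -20.5 kcal/mol as that of the difluoromethyl member, so that the difluoromethyl member lies 1.2 kcal/mol lower.

In the zero-point-corrected energy the reaction energy of the pentafluorophenyl member is -16.8 kcal/mol and that of the difluoromethyl member -17.9 kcal/mol; the difluoromethyl member's reaction energy is the lower of the two, by 1.1 kcal/mol.

On paper, the difluoromethyl member's reaction forwards and the pentafluorophenyl member's backwards add up to an exchange, whose energy is the difluoromethyl member's reaction energy less the pentafluorophenyl member's.

The pentafluorophenyl member's reaction energy shifts by +2.5 kcal/mol between electronic energy and the zero-point-corrected energy; the difluoromethyl member's shifts by +2.6 kcal/mol; the difference between the two changes by 0.1 kcal/mol, from -1.2 kcal/mol to -1.1 kcal/mol.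

From 200 reactions of this class 279 pairs were formed and counted: a pair's difference changes by a median of 0.1 kcal/mol, against 2.9 kcal/mol for a reaction energy alone, both as sizes; in eight pairs out of ten the change is 0.2 kcal/mol or less; of 191 pairs with a lower member in electronic energy, that member is still the lower in the zero-point-corrected energy in 188, the other one in none, and the call is too close in 3; the pairs counted for the class include this pair.

On a further pair from this class, carry the difference in electronic energy over unchanged; eight times out of ten the difference in the zero-point-corrected energy lies within 0.2 kcal/mol of that; in 188 of the 191 ranked pairs the lower member stays the same; single reaction energies are shifted at least twice as much, 2.9 kcal/mol against 0.1 kcal/mol in the median; agreement between the two settings is counted; the accuracy of the harmonic treatment is a separate matter.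

Held against that rule, this pair's difference changes by 0.1 kcal/mol, within the rule's 0.2 kcal/mol; in electronic energy as in the zero-point-corrected energy, the lower reaction energy belongs to the difluoromethyl member.

How often such an estimate holds was counted on some computed cases of the class; for further cases it may hold less often.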